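In the reaction `C[C:5]#[N+:3][S-:9].COC[CH:6]=[C:1](C)C>>COC[C@@H:6]1[S:9][N:3]=[C:5](C)[C:1]1(C)C`, a methyl group sits on C5, two methyl groups sit on C1, and a methoxymethyl group sits on C6. As drawn, from left to right, this step is a 1,3-dipolar cycloaddition of a nitrile sulfide to an alkene. The left side holds two molecules. In `C[C:5]#[N+:3][S-:9]`, C5-N3 is a triple bond, N3 bears a formal positive charge, and the terminal sulfur S9 bears a formal negative charge. In `COC[CH:6]=[C:1](C)C`, C1-C6 is a double bond; C6 bears one hydrogen and C1 bears none. The right side holds one molecule, `COC[C@@H:6]1[S:9][N:3]=[C:5](C)[C:1]1(C)C`, a five-membered ring of one sulfur, one nitrogen and three carbons. Two new bonds stand in it: C5-C1 forms between the two carbons that carry methyl groups, and S9-C6 forms between the sulfur and the hydrogen-bearing alkene carbon. The pairing as drawn places the sulfur on the carbon with the methoxymethyl group. C5-N3 drops to a double bond, and C1-C6 drops to a single bond. No link between two atoms is gone from the drawing. The formal charges on N3 and S9 are absent on the right side. In the product, C6 is drawn as a stereocentre of one defined configuration, whereas C1, with its two methyl groups, is no stereocentre. The class is one in which two molecules become one; both reaction energies are differences between the separate, relaxed molecules of the two sides, product side less reactant side; everything here is at B3LYP-D3(BJ)/def2-SVP in the gas phase, the geometries and harmonic frequencies too; free energies are for ideal gases at 298.15 K, each species at 1 atm. The electronic reaction energy of this step, -43.0 kcal/mol, becomes -24.9 kcal/mol in free energy: the correction amounts to +18.1 kcal/mol. Two molecules end as one, so free motion has turned into vibration: the entropy term alone comes to +15.6 kcal/mol; the remaining +2.5 kcal/mol of the correction comes from zero-point energy and thermal enthalpy. Over 22,021 computed steps of every class in which two molecules become one (up to 28 non-hydrogen atoms), the median correction is +18.1 kcal/mol, four in five from +16.1 kcal/mol to +19.7 kcal/mol; a step of an unknown class can go by this: add 18.1 kcal/mol to its electronic reaction energy, give or take 2.0 kcal/mol. The margin is too narrow for some kinds of joining, though, whose correction is only about 15 kcal/mol. +17.5 kcal/mol is the median correction of 792 counted steps of this one class; four in five of them lie from +16.2 kcal/mol to +18.8 kcal/mol; this step's own correction lies inside that range. The reaction energy in free energy of a further step of this class is estimated by its electronic reaction energy plus 17.5 kcal/mol, the margin being 1.3 kcal/mol (how far that range reaches from its median); such a margin covers the correction alone and says nothing of how accurate either reaction energy is. For this step the coarser estimate, -24.9 kcal/mol, meets the computed value to the tenth. With the class's median instead, -43.0 kcal/mol plus 17.5 kcal/mol makes -25.5 kcal/mol, 0.6 kcal/mol away from the computed -24.9 kcal/mol, inside the class's margin of 1.3 kcal/mol; of the two the rule by the count of molecules lands nearer. This step's electronic reaction energy is better taken from ωB97M-V/def2-TZVP, which on the same geometries gives -50.5 kcal/mol.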